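`C1CO[B:6]([CH2:8][C:5]#[CH:4])O1.CC[CH:9]=[O:1]`

The ring in which the bonds change holds six atoms, C4, C5, C8, B6, O1 and C9, and the reaction to examine is `C1CO[B:6]([CH2:8][C:5]#[CH:4])O1.CC[CH:9]=[O:1]>>CC[C@H:9]([CH:4]=[C:5]=[CH2:8])[O:1][B:6]1OCCO1`. The step drawn here, read from left to right, is a propargylboration of an aldehyde, in which the far end of the triple bond takes the carbonyl carbon over a ring of six. Here partner A is `[CH:4]#[C:5][CH2:8][B:6]1OCCO1`, which bears C4, C5, B6 and C8, and partner B is `CC[CH:9]=[O:1]`, which bears O1 and C9.

What do the drawn structures demand? Two bonds form and one breaks: C4-C9 and B6-O1 form, and C8-B6 breaks. The drawing also shows that C4-C5, a triple bond in partner A, drops to a double bond, that C5-C8 rises to a double bond, and that O1-C9 drops to a single bond. C4 carries the terminal hydrogen, C8 is a methylene group bonded to B6, B6 also carries two ring oxygens, and C9 carries an ethyl group and a hydrogen. That leaves several matters open, and none can be settled by looking. Is there an intermediate on the way? Which partner gives electrons? What does it cost to bend each partner into shape?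

Begin with the geometry. How long are the three bonds at the saddle point? The optimised structure has 2.19 Å for C4-C9 and 1.52 Å for B6-O1 and 1.75 Å for C8-B6 at the transition state. What moves as the molecule crosses it? The calculation finds a single imaginary frequency of 318i cm-1, and of the stretching of the three forming and breaking bonds in the imaginary mode, C4-C9 makes up 82%.

Lengths alone leave progress unmeasured, and a second yardstick is needed. The bond orders are of Wiberg's kind, in the IAO basis and the charges are IAO charges, at B3LYP-D3(BJ)/def2-SVP. How far has each bond come? In the computed structure, B6-O1 stands at 63% of its change in bond order at the transition state, C4-C9 stands at 32% of its change in bond order and C8-B6 stands at 31% of its change in bond order. Of the two bonds on B6, which changes sooner? Along the path B6-O1 changes before C8-B6. Does the path pause anywhere, and where does the saddle point lie on it? The path runs in one stage, and the transition state is central.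

Now the electrons. Which way does charge go? At this point partner B has given up 0.13 e of charge at the transition state. And the frontier orbitals? The gap from the HOMO of partner A to the LUMO of partner B at B3LYP-D3(BJ)/def2-SVP, 6.3 eV, is smaller than the gap from the HOMO of partner B to the LUMO of partner A at B3LYP-D3(BJ)/def2-SVP, 8.0 eV.

Energies need a convention before any of them enters: energies are given in free energy (harmonic, 1 atm) at ωB97M-V/def2-TZVP//B3LYP-D3(BJ)/def2-SVP in the gas phase and a barrier is counted from the complex of the two partners, unless something else is named. What is the price of the bending? The electronic distortion energy of partner A at B3LYP-D3(BJ)/def2-SVP in the gas phase, 43.2 kcal/mol, is larger than that of partner B, 11.6 kcal/mol. Set against it stands an electronic interaction energy of -54.4 kcal/mol between the two distorted partners at the transition state at B3LYP-D3(BJ)/def2-SVP in the gas phase.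

How high is the pass, then? The calculation gives a barrier of 17.4 kcal/mol in free energy (harmonic, 1 atm) above the complex of the two partners at ωB97M-V/def2-TZVP//B3LYP-D3(BJ)/def2-SVP in the gas phase. And where does the step end? The path closes with a reaction energy of -29.1 kcal/mol in free energy (harmonic, 1 atm) between the minima at the two ends of the path at ωB97M-V/def2-TZVP//B3LYP-D3(BJ)/def2-SVP in the gas phase.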